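`C[S:2]C1CC1.N#Cc1ccc([C:7](=[O:4])[O:9][OH:8])cc1`

What does a peroxy acid do to a sulfide that carries a methyl group and a cyclopropyl group, which bonds change in the step, and how high is its barrier?

The sulfur S2 has two neighbours, a methyl group and a cyclopropyl group, and the cyclopropyl group is joined to it through one ring carbon. In the peroxy acid, the carbonyl carbon C7 stands on a six-membered carbon ring, with a cyano group para to it. C7 carries the doubly bonded O4 and the singly bonded O9. O9 is bonded to O8, and O8 carries the hydrogen H8, so the chain from C7 ends in a peroxide hydroxyl group. No atom in any drawn species bears a formal charge.

The reaction as drawn is `C[S:2]C1CC1.N#Cc1ccc([C:7](=[O:4])[O:9][OH:8])cc1>>C[S@:2](C1CC1)=[O:8].N#Cc1ccc([C:7]([OH:4])=[O:9])cc1`.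

The peroxy acid holds three oxygen atoms on the left. On the right, the carboxylic acid holds two, and the third, O8, is bonded to S2 in the sulfoxide. The drawn product sulfur therefore has three groups on it, the methyl group, the cyclopropyl group and O8, and the drawing gives it one configuration. Reading the two sides against each other, O8 passes from O9 to S2, and H8 passes from O8 to O4. O8 thus leaves one molecule for the other, whereas H8 stays within the acid. Two bonds form, S2-O8 and H8-O4, and two break, O8-H8 and O8-O9. The carbon C7 keeps its bond to the ring, but its two bonds to oxygen trade character: O9-C7 rises to a double bond and C7-O4 drops to a single bond. O4 ends as the hydroxyl oxygen of the acid, and O9 ends as its carbonyl oxygen. The cyano group, the six-membered carbon ring, the methyl group and the cyclopropyl group pass through unchanged as drawn. All six bond changes belong to one step.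

No structure was relaxed in a solvent: each number there rests on single points at the gas-phase geometries and is set against the gas phase; energies are electronic, at B3LYP-D3(BJ)/def2-SVP, the barrier counted from the complex of the two partners; 0.5 kcal/mol or less counts as about the same. For this oxygen transfer the calculation gives a barrier of 9.7 kcal/mol in the gas phase. In the conductor-like model acetonitrile lowers the barrier by 1.6 kcal/mol and toluene lowers it by 0.9 kcal/mol. In SMD acetonitrile lowers the barrier by 0.7 kcal/mol and toluene lowers it by 0.4 kcal/mol: the second counts as about the same as in the gas phase. For acetonitrile SMD leaves the barrier 0.9 kcal/mol above the conductor-like model's, the larger of the two gaps between the models. By charge is meant the IAO charge. The named atoms are the sulfur S2 of the sulfide and C7, O4, O9, O8 and H8 of the peroxy acid group; at them S2-O8 and H8-O4 form, O8-H8 and O8-O9 break, O9-C7 rises to a double bond and C7-O4 drops to a single bond. At the transition state the named atoms bear 0.55 e more charge, signs aside, than at the reactant end of the path. Take 100 steps computed alike whose named atoms bear over 0.10 e more charge, signs aside, at the transition state: acetonitrile in the conductor-like model lowers the barrier in 62 of them, leaves it about the same in 21 and raises it in 17; this step is among the 62 with the lower barrier; in SMD acetonitrile lowers this step's barrier.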